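`CC(=O)C1CC[C:5](=[O+:7][O-:8])[CH2:2]C1`

I read the drawing first, one atom at a time. The ring is six-membered and all carbon. An acetyl group sits on one ring carbon. Three ring bonds away from it stands C5, and C5 carries the carbonyl oxide: C5 is double-bonded to O7, and O7 is bonded to the end oxygen O8. O7 has the formal plus charge, O8 the formal minus. C5 is also bonded to C2 and to a second ring methylene. C2 holds H2 and one more hydrogen. The step as drawn is `CC(=O)C1CC[C:5](=[O+:7][O-:8])[CH2:2]C1>>CC(=O)[C@@H]1CC[C:5]([O:7][OH:8])=[CH:2]C1`.

Now the right side. The former H2 sits on O8. C2 and C5 are joined by a double bond. C2 holds its one remaining hydrogen. C5 keeps O7, and O7 keeps O8. Both formal charges are gone. The acetyl group sits on its ring carbon on both sides.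

The step drawn here, read from left to right, is a 1,4-shift of a hydrogen from the syn alkyl group of a carbonyl oxide to its end oxygen.

I name the changes one by one. H2-O8 forms. H2-C2 breaks. C2-C5 rises to a double bond. C5-O7 drops to a single bond. The chain that carries H2 over runs C2, C5, O7, O8. H2 is the atom I watch.

I fix my conventions here. The level is B3LYP-D3(BJ)/def2-SVP in the gas phase, the energies are given in electronic energy and a barrier is counted from the minimum at the reactant end of the path, unless something else is named. By bond order is meant the Wiberg bond order in the IAO basis, by charge the IAO charge.

I look at H2 and its two partners, C2 and O8. 4% of the way along the stretch of the path in which the bonds change, the electronic energy at B3LYP-D3(BJ)/def2-SVP in the gas phase lies 5.0 kcal/mol above the minimum at the reactant end of the path; H2-O8 measures 1.98 Å (bond order 0.06), H2-C2 measures 1.11 Å (0.85).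

Where does the transition state lie? 40% of the stretch of the path in which the bonds change lies before the transition state.

How far have H2-O8 and H2-C2 changed there, going by bond order? The two forming and breaking bonds have made 41% of their change in bond order at the transition state, on average: by that measure (under 40% early, over 60% late) it is central; where it lies on the way, in per cent of the stretch, is another measure.

How high is that saddle point? The climb comes out as a 14.9 kcal/mol barrier at B3LYP-D3(BJ)/def2-SVP in the gas phase, in electronic energy, above the minimum at the reactant end of the path, and beside it stands a 14.6 kcal/mol barrier at ωB97M-V/def2-TZVP//B3LYP-D3(BJ)/def2-SVP in the gas phase, in electronic energy, above the minimum at the reactant end of the path.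

Along the path the bonds change in one stage.

I turn to H2 again, with C2 and O8 beside it. 96% of the way along the stretch of the path in which the bonds change, the electronic energy at B3LYP-D3(BJ)/def2-SVP in the gas phase lies 11.4 kcal/mol below the minimum at the reactant end of the path; H2-O8 measures 0.98 Å (bond order 0.80), H2-C2 measures 2.01 Å (0.05).

At 96% of that stretch the path is not yet at its end: the energy there lies 7.7 kcal/mol above the minimum at the product end of the path. The calculation finds a -19.1 kcal/mol reaction energy at B3LYP-D3(BJ)/def2-SVP in the gas phase, in electronic energy, between the minima at the two ends of the path.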